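`C=[C:3](C)/[N:1]=[C:5](/N)[NH:4]N`

A: Start with the ring of atoms in which the bonds change: N4, C3, N1 and C5, a ring of four at the saddle point.

B: Read it off the structure for me.

A: The reactant is `C=[C:3](C)/[N:1]=[C:5](/N)[NH:4]N`. C5 carries an amino group, a double bond to N1 and a single bond to N4, the inner nitrogen of the hydrazine unit. N1 is tied to C3, the substituted carbon of the isopropenyl group.

B: And the products?

A: `C=[C:3](C)[NH:4]N` and `N[C:5]#[N:1]`. N4-C3 forms. C3-N1 breaks and N4-C5 breaks. C5-N1 is drawn double in the reactant and triple in the cyano group of the second product.

B: So N4 leaves C5 and takes the alkenyl carbon, while N1 stays with C5. One bond forms, two break. Where were the geometries found?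

A: The saddle point and the minima on both sides were optimised at B3LYP-D3(BJ)/def2-SVP in the gas phase. The other levels are single points on those geometries.

B: Then my questions. How high is the barrier at the geometry's own level? What comes out with the dispersion term left off? What does the third level give?

A: The convention comes ahead of any value: unless something else is named, an energy here is an electronic energy at B3LYP-D3(BJ)/def2-SVP in the gas phase, and a barrier is counted from the minimum at the reactant end of the path.

B: Fine. Now the barriers, one level after another.

A: For this exchange across N4, C3, N1 and C5, on the geometries optimised at B3LYP-D3(BJ)/def2-SVP, the saddle point's and those of the minima on both sides, the barrier in electronic energy above the minimum at the reactant end of the path in the gas phase comes to 79.4 kcal/mol at B3LYP-D3(BJ)/def2-SVP, 80.0 kcal/mol at B3LYP/def2-SVP and 76.4 kcal/mol at ωB97M-V/def2-TZVP.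

B: And the reaction energies, in the same order of levels?

A: At the geometry's own level the calculation finds a 10.4 kcal/mol reaction energy in electronic energy between the minima at the two ends of the path at B3LYP-D3(BJ)/def2-SVP in the gas phase. With the dispersion term left off there is an 8.1 kcal/mol reaction energy in electronic energy between the minima at the two ends of the path at B3LYP/def2-SVP//B3LYP-D3(BJ)/def2-SVP in the gas phase. The third level yields an 8.7 kcal/mol reaction energy in electronic energy between the minima at the two ends of the path at ωB97M-V/def2-TZVP//B3LYP-D3(BJ)/def2-SVP in the gas phase.

B: Now the shifts of the barrier against the geometry's own level. What is the share of the dispersion term?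

A: For this saddle point, at B3LYP-D3(BJ)/def2-SVP, in electronic energy, the D3(BJ) dispersion term moves the barrier, counted from the minimum at the reactant end of the path, by 0.6 kcal/mol, which counts as about the same.

B: And the change to the third level?

A: Here, in electronic energy in the gas phase, the change from B3LYP-D3(BJ)/def2-SVP to ωB97M-V/def2-TZVP//B3LYP-D3(BJ)/def2-SVP lowers the barrier, counted from the minimum at the reactant end of the path, by 3.0 kcal/mol.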